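`C/[N+:9]([O-:5])=[CH:1]/C#N.COC[C:6](C)=[S:7]`

Both reactions share one partner, `COC[C:6](C)=[S:7]`, and both dipoles keep the same core: N9 carries a methyl group and is bonded to O5 and to C1. The cyano reaction is drawn as `C/[N+:9]([O-:5])=[CH:1]/C#N.COC[C:6](C)=[S:7]>>COC[C@@:6]1(C)[O:5][N:9](C)[C@@H:1](C#N)[S:7]1`, and the vinyl reaction as `C=C/[CH:1]=[N+:9](/C)[O-:5].COC[C:6](C)=[S:7]>>C=C[C@H:1]1[N:9](C)[O:5][C@@:6](C)(COC)[S:7]1`. The two drawings demand the same work. C1-S7 forms, O5-C6 forms, and a ring of five atoms closes, holding C1, N9, O5, C6 and S7. S7-C6 drops to a single bond, and C1-N9 drops to a single bond as well.

One thing differs: the group on C1, a cyano group in one member and a vinyl group in the other. C1 gains a bond in this step, so the change stands directly on a reacting atom. Three things have to be known before anything is claimed. How far does this group move the barrier? Do both new bonds answer the change, or only C1-S7? And where does the step end?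

The barrier comes first, and its number needs a stated footing: the level is ωB97M-V/def2-TZVP//B3LYP-D3(BJ)/def2-SVP in the gas phase, the energies are given in electronic energy and a barrier is counted from the separated molecules, unless something else is named. In the calculation, going from the vinyl member to the cyano member raises the barrier in electronic energy above the separated molecules at ωB97M-V/def2-TZVP//B3LYP-D3(BJ)/def2-SVP in the gas phase by 2.1 kcal/mol, from -1.2 kcal/mol to 0.9 kcal/mol.

A barrier alone leaves the structure at its top open. The saddle points are next, and one convention has to stand before them: bond orders are Wiberg bond orders in the IAO basis and charges are IAO charges, at B3LYP-D3(BJ)/def2-SVP. The optimised vinyl member has lengths of 2.54 Å for C1-S7 and 1.89 Å for O5-C6 at the transition state of the vinyl member, and the optimised cyano member has lengths of 2.52 Å for C1-S7 and 2.02 Å for O5-C6 at the transition state of the cyano member.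

Start with C1-S7, the bond at the carbon that carries the changed group. What separates the members there? The two members are about the same in the C1-S7 distance, the charge on O5 and the charge on C6, all at the transition state. And at the other new bond, O5-C6, which joins the dipole's oxygen to the partner's carbon? O5-C6 at the transition state of the cyano member, 2.02 Å, is longer than that bond at the transition state of the vinyl member, 1.89 Å.

How far along the path does each saddle point stand? The transition state of the vinyl member is central, and the transition state of the cyano member is early.

The question about the end of the step is still open. At the end of the step, the reaction energy in electronic energy between the separate, relaxed molecules of the two sides at ωB97M-V/def2-TZVP//B3LYP-D3(BJ)/def2-SVP in the gas phase for the cyano member, -29.3 kcal/mol, is lower than that for the vinyl member, -27.5 kcal/mol. A second pair of barrier values comes from the geometry optimisation: the barrier in electronic energy above the separated molecules at B3LYP-D3(BJ)/def2-SVP in the gas phase for the vinyl member, -5.2 kcal/mol, and that for the cyano member, -4.6 kcal/mol, are about the same.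

One thing remains to be checked, the new bond at the changed carbon and what its two atoms carry. At the carbon end, the charge on C1 at the transition state of the vinyl member, 0.00 e, is more positive than that at the transition state of the cyano member, -0.07 e. At the sulfur end, the charge on S7 at the transition state of the vinyl member, -0.23 e, is more negative than that at the transition state of the cyano member, -0.16 e.

Does the charge on S7 go along with the barrier in this pair?

In this pair the lower barrier in electronic energy above the separated molecules at ωB97M-V/def2-TZVP//B3LYP-D3(BJ)/def2-SVP in the gas phase goes with the more negative charge on S7 at the transition state.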